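`C[S@H+:5][Si-:4](c1ccccc1)c1ccccc1`

Two phenyl rings sit on the silicon atom Si4 and a methyl group sits on the sulfur atom S5 in the reaction `C[S@H+:5][Si-:4](c1ccccc1)c1ccccc1>>C[S:5][SiH:4](c1ccccc1)c1ccccc1`. The step drawn here, read from left to right, is a shift of a hydrogen from sulfur to silicon in the Lewis adduct of a silylene with a single thiol molecule, the second half of the insertion into the S-H bond, computed in the gas phase. The left-hand structure joins Si4 directly to S5, and S5 also carries H5 and the methyl carbon. S5 has three bonds, a lone pair and a formal positive charge. Si4 also has three bonds, to S5 and to the two ring carbons, along with a lone pair and a formal negative charge. The two formal charges cancel, and the adduct is neutral overall. No hydrogen stands on Si4 in this adduct, and H5 is the one hydrogen on S5. Three different substituents and a lone pair surround S5, and the labelled drawing marks a defined configuration there. H5 passes from S5 to Si4: the S5-H5 bond breaks, and the Si4-H5 bond forms. The right-hand structure carries no formal charges. Its Si4 has four bonds, to S5, the former H5 and the two ring carbons. Its S5 has two bonds, to Si4 and the methyl carbon, and two lone pairs, and the drawing marks no configuration at this atom. Barriers are told in electronic energy, at B3LYP-D3(BJ)/def2-SVP; no structure was relaxed in a solvent model: each such model acts on the gas-phase geometries as they are; the zero of every barrier is the reactant at its lowest located minimum. In the gas phase this step's barrier is 13.2 kcal/mol; in a conductor-like polarizable continuum model of acetonitrile it is 16.4 kcal/mol; that makes a shift of +3.2 kcal/mol. Among the steps counted for the class, 141 in all, the same change of medium shifts the barrier by +3.7 kcal/mol in the median, and by +2.8 kcal/mol to +4.6 kcal/mol in eight of ten; this step is one of the counted; it lies within that span. For a further step that belongs to this class, to get the barrier in the conductor-like model of acetonitrile, add 3.7 kcal/mol to the one in the gas phase, plus or minus 0.9 kcal/mol (so far does the span reach from its median); the margin is as wide as the shift scatters in the class and says nothing of a model's accuracy. Carried out on this step, the rule gives 13.2 kcal/mol plus 3.7 kcal/mol, that is 16.9 kcal/mol, beside 16.4 kcal/mol computed in the conductor-like model of acetonitrile, so that 0.5 kcal/mol lies between the two, inside the margin; with nothing added the gap would be 3.2 kcal/mol.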